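Bonds to make and break in `C[C:8](=[CH2:6])[CH-:1][N+:7]#[C:3]c1ccccc1F>>C[C:8]1=[CH:1][N:7]=[C:3](c2ccccc2F)[CH2:6]1`: C3-C6 forms, and nothing breaks. As drawn, from left to right, this step is a 1,5-electrocyclisation of a C-vinyl nitrile ylide.

Note to self: read the atoms off the labels in order. On the left the chain runs C6, C8, C1, N7, C3, with the fluorophenyl group on C3 and a methyl group on C8. C6 is a methylene end, double-bonded to C8. C1 carries one hydrogen and the formal negative charge, N7 carries the formal positive charge, and C3-N7 is drawn as a triple bond. So the two ends of that chain of five atoms are C6 and C3, and joining them closes a ring. The structure on the right holds a five-membered ring and carries no formal charges. Going through the drawing bond by bond: C8-C6 drops to a single bond, C1-C8 rises to a double bond, and C3-N7 is drawn double on the right. C6 is now a methylene group between C8 and C3, C1 keeps its one hydrogen, and the methyl and fluorophenyl groups stay on C8 and C3. No hydrogen changes place.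

The drawing leaves open the height of the climb and the course of C3-C6 along the path. What follows is electronic energy at B3LYP-D3(BJ)/def2-SVP in the gas phase wherever nothing else is named, with each barrier counted from the minimum at the reactant end of the path. By bond order is meant the Wiberg bond order in the IAO basis.

Now watch C3-C6, the bond that forms. 25% into the stretch of the path in which the bonds change, the electronic energy at B3LYP-D3(BJ)/def2-SVP in the gas phase stands at 11.2 kcal/mol above the minimum at the reactant end of the path; C3-C6 is 2.51 Å long (bond order 0.26).

Where does the transition state lie? The transition state lies at 30% of the stretch of the path in which the bonds change. How high does the climb reach there? The calculation gives this step an 11.4 kcal/mol barrier at B3LYP-D3(BJ)/def2-SVP in the gas phase, in electronic energy, above the minimum at the reactant end of the path. Beside it stands a 9.6 kcal/mol barrier at ωB97M-V/def2-TZVP//B3LYP-D3(BJ)/def2-SVP in the gas phase, in electronic energy, above the minimum at the reactant end of the path.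

How far has the bond change come at that point? Judged by how far the bond change has come at the transition state, 24% (under 40% early, over 60% late), the transition state is early; the per cent of the stretch says where it lies on the way, which is another measure. The path runs in one stage.

Where on the stretch does C3-C6 reach the middle of its change? C3-C6 has made half of its change by 49% of the stretch of the path in which the bonds change.

Back to C3-C6 once again. 95% into the stretch of the path in which the bonds change, the electronic energy at B3LYP-D3(BJ)/def2-SVP in the gas phase stands at 26.7 kcal/mol below the minimum at the reactant end of the path; C3-C6 is 1.69 Å long (bond order 0.94). In the calculation, the path goes on beyond the point at 95% of that stretch: the energy there is still 19.1 kcal/mol above the minimum at the product end of the path. For the whole step the calculation has a reaction energy of -45.8 kcal/mol at B3LYP-D3(BJ)/def2-SVP in the gas phase, in electronic energy, between the minima at the two ends of the path. B3LYP-D3(BJ)/def2-SVP puts this step's reaction energy too high: on the same geometries ωB97M-V/def2-TZVP gives -52.8 kcal/mol.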